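Two bonds have to be made and two broken in `Cl[c:8]1nc[cH:6][n:3][n:4]1.COc1ccccc1C[C:7]#[CH:9]>>COc1ccccc1C[c:7]1[c:8](Cl)nc[cH:6][cH:9]1.[N:3]#[N:4]`: C8-C7 and C6-C9 form, and C8-N4 and N3-C6 break. As drawn, from left to right, this step is a Diels-Alder reaction of a triazine or pyridazine with an alkyne in which dinitrogen leaves in the same kinetic step. From the saddle point the path followed at this level leads down to the aromatic ring and dinitrogen and passes the bicyclic adduct's geometry without stopping at a minimum. The triazine `Cl[c:8]1nc[cH:6][n:3][n:4]1` is a six-membered ring of three nitrogen atoms and three carbon atoms. N3 and N4 are bonded to each other, and the third nitrogen carries no label. C8 bears the chlorine atom and is bonded to N4 and to that third nitrogen. C6 bears a hydrogen atom and is bonded to N3 and to the one unlabelled ring carbon, which links it to the third nitrogen. Two ring atoms therefore separate C8 from C6 on either side. The alkyne `[CH:9]#[C:7]Cc1ccccc1OC` has a terminal triple bond, C7-C9. C9 bears a hydrogen atom. C7 bears a methylene group, which links it to a benzene ring with a methoxy group on the ring carbon neighbouring the point of attachment. Loss of C8-N4 and N3-C6 releases N3 and N4 as dinitrogen, `[N:3]#[N:4]`, in which N4-N3 rises to a triple bond. The new six-membered ring of `COc1ccccc1C[c:7]1[cH:9][cH:6]cn[c:8]1Cl` is a pyridine whose one nitrogen is the unlabelled atom, and C7-C9 is now one of its ring bonds. C8-C7 places the carbon with the methylene group beside the carbon with the chlorine atom, and C6-C9 joins two carbons that each bear one hydrogen atom. Electronic energies in the gas phase, barriers from the separated molecules; both levels on geometries from B3LYP-D3(BJ)/def2-SVP. This step's barrier reads 17.7 kcal/mol at B3LYP-D3(BJ)/def2-SVP and 22.6 kcal/mol at ωB97M-V/def2-TZVP, a move by +4.9 kcal/mol. Computed alike, 296 steps of its class show a median move of +4.1 kcal/mol; between +3.0 kcal/mol and +6.4 kcal/mol fall eight of ten moves: this step lies inside that span. The ωB97M-V/def2-TZVP barrier of a next step computed alike is estimated from its B3LYP-D3(BJ)/def2-SVP barrier by adding the class's median, and 2.3 kcal/mol is the allowance: in eight of ten cases or more a counted step stayed within the allowance. Before anything is added, this step's two barriers stand 4.9 kcal/mol apart; with the median added the sum reads 21.8 kcal/mol and misses by 0.8 kcal/mol: within the allowance. None of the 296 steps counted is this step.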